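Start with what is drawn: `Clc1ccc(/[CH:5]=[CH:2]/[CH2:3][O:1][C:9](C(Cl)(Cl)Cl)=[NH:8])cc1>>Clc1ccc([C@H:5]([NH:8][C:9](C(Cl)(Cl)Cl)=[O:1])[CH:2]=[CH2:3])cc1`. On the left, C5 carries a para-chlorophenyl ring and is double-bonded to C2. C3 is a methylene carbon between C2 and O1. C9 carries a trichloromethyl group, is bonded to O1 and is double-bonded to N8, which bears one hydrogen. Comparing the two sides, N8-C5 forms and O1-C3 breaks. C9-O1 rises to a double bond and N8-C9 drops to a single bond. C3-C2 rises to a double bond and C2-C5 drops to a single bond. As drawn, from left to right, this step is a [3,3]-sigmatropic rearrangement of an allylic imidate to an amide (the Overman type).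

What has to be known before anyone quotes "the barrier" of this step? Which kind of energy is meant, and from which minimum is it counted? The level is ωB97M-V/def2-TZVP//B3LYP-D3(BJ)/def2-SVP in the gas phase and the energies are given in electronic energy, unless something else is named; a barrier is counted from the reactant at its lowest located minimum. For the bare electronic energy, the step has a barrier of 32.3 kcal/mol in electronic energy above the reactant at its lowest located minimum at ωB97M-V/def2-TZVP//B3LYP-D3(BJ)/def2-SVP in the gas phase.

What does vibration do to that figure? Counting zero-point energy yields a barrier of 31.1 kcal/mol in electronic energy with zero-point energy above the reactant at its lowest located minimum at ωB97M-V/def2-TZVP//B3LYP-D3(BJ)/def2-SVP in the gas phase. Enthalpy yields a barrier of 30.6 kcal/mol in enthalpy above the reactant at its lowest located minimum at ωB97M-V/def2-TZVP//B3LYP-D3(BJ)/def2-SVP in the gas phase. And free energy? The harmonic treatment yields a barrier of 33.1 kcal/mol in free energy (harmonic, 1 atm) above the reactant at its lowest located minimum at ωB97M-V/def2-TZVP//B3LYP-D3(BJ)/def2-SVP in the gas phase.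

A sceptic then asks how the soft vibrations are handled. The treatment after Grimme gives each vibration an entropy between that of a harmonic oscillator and that of a free rotor, the softer the vibration the closer to the rotor, while zero-point energy and enthalpy stay harmonic. With that treatment the step has a barrier of 32.3 kcal/mol in free energy (low modes after Grimme, 1 atm) above the reactant at its lowest located minimum at ωB97M-V/def2-TZVP//B3LYP-D3(BJ)/def2-SVP in the gas phase.

Does the standard state matter as well? Under the other standard state, the harmonic treatment has a barrier of 33.1 kcal/mol in free energy (harmonic, 1 M) above the reactant at its lowest located minimum at ωB97M-V/def2-TZVP//B3LYP-D3(BJ)/def2-SVP in the gas phase. The Grimme treatment there has a barrier of 32.3 kcal/mol in free energy (low modes after Grimme, 1 M) above the reactant at its lowest located minimum at ωB97M-V/def2-TZVP//B3LYP-D3(BJ)/def2-SVP in the gas phase.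

One question remains: where does the count begin? Every figure so far starts from the reactant at its lowest located minimum. The minimum at the end of the path is a starting point of its own, and from it the step has a barrier of 32.2 kcal/mol in electronic energy above the minimum at the reactant end of the path at ωB97M-V/def2-TZVP//B3LYP-D3(BJ)/def2-SVP in the gas phase.

Where does the step lead? The path ends with a -13.1 kcal/mol reaction energy in electronic energy between the minima at the two ends of the path at ωB97M-V/def2-TZVP//B3LYP-D3(BJ)/def2-SVP in the gas phase. The step also carries a -13.0 kcal/mol reaction energy in electronic energy between the minima at the two ends of the path at B3LYP-D3(BJ)/def2-SVP in the gas phase.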